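In `C(=C\C(c1c(n(Cc2cc(F)ccc2)nn1)C)=O)(/c1cc(O)c(O)c(OC[CH:7]=[CH2:9])[c:8]1)O>>n1nn(c(C)c1C(/C=C(/c1cc(O)c(O)c2[c:8]1[C@@H:7](CO2)[CH2:9])O)=O)Cc1cc(ccc1)F`, C8 is the ring carbon that carries the open valence of the reactant. It bears no hydrogen and stands between two ring carbons: one holds the allyl ether oxygen, the other the side chain with its enol and its ketone. The ether oxygen is joined to a methylene group, and that methylene is joined to C7, the inner carbon of the alkene. C9 is the terminal carbon of that alkene.

The drawing shows a closure of a five-membered ring by an aryl radical at an allyl group.

Which bonds change? Comparing the two drawings, C7-C8 forms and no bond breaks. C9-C7 turns into a single bond, and in the product C9 is a methylene radical carbon attached to C7.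

How far apart are C7 and C8 at the saddle point, and how much has the alkene bond stretched there? The optimised structure shows C7-C8 measuring 2.34 Å at the transition state and C9-C7 at 1.34 Å at the saddle point. The alkene bond of the drawn radical shows C9-C7 measuring 1.32 Å at the start of the path. The new ring bond and the former alkene bond appear as C7-C8 at 1.53 Å at the product end and C9-C7 at 1.49 Å at the path's product end.

What does reaching that geometry cost in energy? For the energies, barriers start from the reactant-side minimum, in gas-phase electronic energy. Both energies and geometries come from the neural network potential OrbMol v2. This step has a 3.2 kcal/mol barrier. The barrier is that of a single initial conformer.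

Where does the step finish, then? Its balance is a -34.1 kcal/mol reaction energy, between the two end minima. The potential approximates ωB97M-V with def2-TZVPD.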